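`CC(=O)[CH:8]=[N+:7]=[N-:2].CS(=O)(=O)[C:1]#[N:9]`

Ring first: C8, N7, N2, N9 and C1 are the five reacting atoms, and they close into one ring. The step as drawn: `CC(=O)[CH:8]=[N+:7]=[N-:2].CS(=O)(=O)[C:1]#[N:9]>>CC(=O)[C@H:8]1[N:7]=[N:2][N:9]=[C:1]1S(C)(=O)=O`. As drawn, from left to right, this step is a 1,3-dipolar cycloaddition of a diazo compound to a nitrile.

Reading the left side, the diazo compound `CC(=O)[CH:8]=[N+:7]=[N-:2]` holds the chain C8, N7, N2. C8 bears a hydrogen and an acetyl group, N7 carries the formal positive charge and N2 the formal negative charge. The nitrile `CS(=O)(=O)[C:1]#[N:9]` has C1 triple-bonded to N9, and C1 bears a methylsulfonyl group. In the product `CC(=O)[C@H:8]1[N:7]=[N:2][N:9]=[C:1]1S(C)(=O)=O` the acetyl group is still on C8 and the methylsulfonyl group is still on C1, and the ring runs C8, N7, N2, N9, C1 and back to C8. Both formal charges are gone from the drawing.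

Two bonds form: C8-C1 closes one side of the ring and N2-N9 closes the other. C8-N7 drops to a single bond. C1-N9 is drawn triple in the nitrile and double in the product.

Conventions for later: the level is B3LYP-D3(BJ)/def2-SVP in the gas phase and the energies are given in electronic energy, unless something else is named; a barrier is counted from the complex of the two partners. Also, by bond order is meant the Wiberg bond order in the IAO basis.

Watch C8 with C1 and N2 with N9: at 25% of the stretch of the path in which the bonds change the electronic energy at B3LYP-D3(BJ)/def2-SVP in the gas phase is 10.0 kcal/mol above the complex of the two partners, with C8-C1 at 2.18 Å (bond order 0.24), N2-N9 at 2.54 Å (0.10).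

Where does the transition state lie? The transition state comes at 39% of the stretch of the path in which the bonds change. Its shape is s-cis: the oxygen of the carbonyl group on C8 lies on the same side of its bond to C8 as the double bond C8-N7.

How high is that transition state? The calculation finds a 13.0 kcal/mol barrier in electronic energy above the complex of the two partners at B3LYP-D3(BJ)/def2-SVP in the gas phase. Beside it stands a 16.8 kcal/mol barrier in electronic energy above the complex of the two partners at ωB97M-V/def2-TZVP//B3LYP-D3(BJ)/def2-SVP in the gas phase.

How far have the bond changes come at the transition state? Judged by how far the bond changes have come at the transition state, 34% on average (under 40% early, over 60% late), the transition state is early; the per cent of the stretch says where it lies on the way, which is another measure.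

Which of the two new bonds has come further there? C8-C1 is further along than N2-N9 at the transition state.

And do C8-C1 and N2-N9 change together or one after the other? Along the path C8-C1 changes before N2-N9. The path runs in one stage.

Now C8-C1 and N2-N9 again: at 75% of the stretch of the path in which the bonds change the electronic energy at B3LYP-D3(BJ)/def2-SVP in the gas phase is 3.9 kcal/mol above the complex of the two partners, with C8-C1 at 1.55 Å (bond order 0.89), N2-N9 at 1.97 Å (0.58). At 75% of that stretch the path is not yet at its end: the energy there lies 8.5 kcal/mol above the minimum at the product end of the path. The step has a reaction energy in electronic energy between the minima at the two ends of the path at B3LYP-D3(BJ)/def2-SVP in the gas phase that comes to -4.6 kcal/mol.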